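How high is the barrier for this ring closure, and how far apart are the two reacting carbons at the saddle point?

Look at the groups in the drawing: `C1N(C(c2c(O)[c:7]c(OC[CH:1]=[CH2:4])c(c2)-c2ccccc2)=O)Cc2ccccc12>>c1(C(=O)N2Cc3ccccc3C2)c(O)[c:7]2c(OC[C@H:1]2[CH2:4])c(c1)-c1ccccc1`. C7 is the ring carbon that bears the radical. One of its ring neighbours carries the hydroxyl group, and the other carries the ether oxygen of the allyl group. C1 is the inner alkene carbon, joined to the methylene next to that oxygen, and C4 is the terminal carbon of the alkene. C1-C7 forms, C4-C1 turns into a single bond, and the drawn product has its radical on C4. The drawing shows a closure of a five-membered ring by an aryl radical on an allyl group.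

What should one make of this from the structures alone? The forecaster reasoned that an aryl radical has its unpaired electron in an in-plane orbital and should add readily to an unactivated alkene. The short tether should restrict the angle of attack and keep the barrier from vanishing. The forecaster reasoned that trading a weaker pi bond for a strong sigma bond should be strongly exothermic, so the transition state should be early with C1-C7 long. It expected the small ring to pull the atoms slightly closer than in an intermolecular addition.

Now the transition state. The optimised structure shows C1-C7 at 2.36 Å in the transition state, beside C4-C1 at 1.34 Å at the saddle point. For comparison, the calculation yields C4-C1 measuring 1.32 Å at the reactant end of the path, then C4-C1 at 1.48 Å at the product end of the path, with C1-C7 at 1.52 Å at the path's end. On the forming bond, the blind guess of 2.30 Å for C1-C7 at the saddle is 0.06 Å shorter than the calculated value.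

That leaves the energies. OrbMol v2 (a neural network potential) supplied coordinates and energies. For what comes next, barriers count from the reactant-side minimum, as gas-phase electronic energy. The closure has a barrier of 1.6 kcal/mol. The blind forecast of 5.0 kcal/mol for the barrier lies 3.4 kcal/mol over the calculated value. The step as a whole comes to a -36.5 kcal/mol reaction energy from the first minimum to the last. The path was followed from a single initial conformer. The potential mimics ωB97M-V with def2-TZVPD.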